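The drawing to read is `C(CC)(CN1C(=O)/C(SC1=O)=C/c1cc(c(OC[CH:4]=[CH2:2])[c:1]c1O)C(F)(F)F)CC>>C1(N(C(/C(S1)=C/c1c(O)[c:1]2[C@H:4](COc2c(C(F)(F)F)c1)[CH2:2])=O)CC(CC)CC)=O`. C1 is a ring carbon drawn as a radical. One ring neighbour of C1 carries a hydroxyl group, and the other carries the oxygen of the allyl ether. That oxygen is joined to a methylene group, and this methylene group bears C4, which is double-bonded to the terminal carbon C2. The ring carbon beside the ether carbon carries the trifluoromethyl group, and the ring carbon beside the hydroxyl carbon carries the alkene side chain with its sulfur and nitrogen ring.

The reaction is a five-membered ring closure by an aryl radical onto an allyl group.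

As drawn, one bond forms, C4-C1, and no bond breaks. C2-C4 falls to a single bond, and C2 carries the radical in the product.

How close are C4 and C1 at the saddle? How much has the double bond between C2 and C4 changed there? How high is the barrier, and where does the step finish?

The saddle point has C4-C1 measuring 2.33 Å at the transition state, with C2-C4 measuring 1.34 Å at the saddle. Beside these stand C2-C4 measuring 1.32 Å at the path's start and C2-C4 measuring 1.48 Å in the path's last minimum. For the new bond, the computed structure shows C4-C1 measuring 1.51 Å at the product end of the path.

Now the energies: the zero is the starting minimum, with gas-phase free energy (low modes treated after Grimme, at 298 K and 1 atm). Both geometries and energies stem from a neural network potential named OrbMol v2. The climb to the saddle point comes out as a barrier of 1.6 kcal/mol. For the whole step, the computation yields a reaction energy of -35.0 kcal/mol from start to end of the path. The path was followed from one initial conformer. The potential was trained to match ωB97M-V with def2-TZVPD.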